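`C[C:4](C)=[C:1]=O.c1csc([C:8]#[CH:3])c1>>C[C:4]1(C)[C:1](=O)[C:8](c2cccs2)=[CH:3]1`

`C[C:4](C)=[C:1]=O.C[C:8]#[CH:3]>>C[C:4]1(C)[C:1](=O)[C:8](C)=[CH:3]1`

Read from left to right, both reactions drawn here are of one class: each is a [2+2] cycloaddition of a ketene with an alkyne to a cyclobutenone.

The same ketene reacts in both members: C1 is its central carbon, doubly bonded to oxygen on one side and to C4 on the other, and C4 carries two methyl groups. The partner in both is a terminal alkyne, whose triple bond joins C3, which bears a hydrogen, to C8. In the 2-thienyl member and in the methyl member alike, two bonds form: C4-C3 and C1-C8. C4-C1 drops to a single bond, and C8-C3, drawn triple in the alkyne, is drawn double in the product. No atom leaves either molecule. The one group that differs stands on C8: a thiophene ring attached through its carbon next to sulfur in the 2-thienyl member, and a methyl group in the methyl member. This group therefore sits directly on a reacting atom, the one that gains the new bond to C1. Each product is a cyclobutenone. Its ring runs through C1, C4, C3 and C8, with the ketone at C1 and the ring double bond between C3 and C8, so the varied group stands next to the carbonyl carbon.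

Both members' barriers are counted from the separated molecules; a gap is called only where it is larger than 1.0 kcal/mol; the energies at both levels rest on the geometries optimised at B3LYP-D3(BJ)/def2-SVP; the barriers are told in electronic energy, in the gas phase.

The 2-thienyl member's barrier stands at 30.0 kcal/mol and the methyl member's at 28.8 kcal/mol at B3LYP/def2-SVP; between the two lies a gap of 1.2 kcal/mol, the methyl member being the lower.

For the 2-thienyl member the barrier at B3LYP-D3(BJ)/def2-SVP is 22.9 kcal/mol, for the methyl member it is 22.9 kcal/mol, alike to the tenth and so too close to call.

The 2-thienyl member's barrier moves by -7.1 kcal/mol from B3LYP/def2-SVP to B3LYP-D3(BJ)/def2-SVP, the methyl member's by -5.9 kcal/mol; with its sign, as the methyl member's barrier less the 2-thienyl member's, the gap reads -1.2 kcal/mol and then 0.0 kcal/mol: a move of 1.2 kcal/mol.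

Among 60 counted pairs that 53 reactions of the class form, the sizes of the moves have these medians: 5.8 kcal/mol for a barrier, 0.9 kcal/mol for a gap; for eight of ten gaps the move is 1.9 kcal/mol or less; the order that is called at B3LYP/def2-SVP, in 46 pairs, stands at B3LYP-D3(BJ)/def2-SVP in 44, is turned round in none and is too close to call in 2; the count holds this pair too.

As for a further pair of this class, the estimate of the gap at B3LYP-D3(BJ)/def2-SVP is the gap at B3LYP/def2-SVP, to within 1.9 kcal/mol in eight cases of ten; a single barrier is another matter: its median move, 5.8 kcal/mol, is at least twice the gap's, 0.9 kcal/mol; these numbers are on the change of level alone, not on how true either level is.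

The gap of this pair moves by 1.2 kcal/mol, which lies within the 1.9 kcal/mol of eight in ten; the order of the two is called at B3LYP/def2-SVP and too close to call at B3LYP-D3(BJ)/def2-SVP.

How often such an estimate holds was counted on some computed cases of the class; for further cases it may hold less often.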